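Let us put the two reactions on the board, side by side. Here is the methoxycarbonyloxy member, `C[C:1]#[N+:6][CH2-:8].COC(=O)O[CH:5]=[CH2:2]>>COC(=O)O[C@@H:5]1[C:1](C)=[N:6][CH2:8][CH2:2]1`, and here is the cyanomethyl member, `C[C:1]#[N+:6][CH2-:8].N#CC[CH:5]=[CH2:2]>>C[C:1]1=[N:6][CH2:8][CH2:2][C@@H:5]1CC#N`. One reactant is the same in both, `C[C:1]#[N+:6][CH2-:8]`, with a methyl group on C1 and a bare methylene end at C8. The alkene is where we made the change. In `COC(=O)O[CH:5]=[CH2:2]` C5 carries the oxygen of the methoxycarbonyloxy group, and in `N#CC[CH:5]=[CH2:2]` C5 carries a methylene that holds the cyano group. C2 is a terminal methylene in both alkenes. In each reaction C1-C5 forms, C8-C2 forms, C1-N6 drops from a triple to a double bond, and C5-C2 drops to a single bond. Each product holds a ring of five atoms. The varied group therefore stands directly on an atom that gains a bond.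

From the structures one would expect that group to matter through the match between alkene and dipole. The forecaster pictured the dipole as electron-rich and, probably mistakenly, took C8 as its nucleophilic end, which in a simple nitrile ylide is usually the nitrile carbon, here C1. It reasoned that such a dipole should react best with an alkene that has a lowered empty orbital. The forecaster judged that the cyano group would act inductively and would lower that orbital slightly. It argued that the oxygen on C5 would donate electron density and would make C2 the nucleophilic end of the alkene. On the forecaster's picture, C8 would then have to bond to an already electron-rich C2, and that mismatch should raise the barrier for the methoxycarbonyloxy member. The forecaster concluded that the cyanomethyl member should have the lower barrier, and it guessed a size for the gap.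

Now we turn to the calculation: what follows is electronic energy at ωB97M-V/def2-TZVP on geometries from B3LYP-D3(BJ)/def2-SVP in the gas phase, with each barrier counted from the separated molecules, wherever nothing else is named. The order of the two members comes next: the blind forecast that the cyanomethyl member would have the lower barrier holds: the barrier in electronic energy above the separated molecules at ωB97M-V/def2-TZVP//B3LYP-D3(BJ)/def2-SVP in the gas phase for the cyanomethyl member, 3.2 kcal/mol, is lower than that for the methoxycarbonyloxy member, 4.9 kcal/mol. The blind forecast of 2.5 kcal/mol for the gap by which the cyanomethyl member would lie below the other, both barriers taken in electronic energy above the separated molecules at ωB97M-V/def2-TZVP//B3LYP-D3(BJ)/def2-SVP in the gas phase, came out 0.8 kcal/mol too large, which counts as a hit. From one member to the other, the barrier in electronic energy above the separated molecules at ωB97M-V/def2-TZVP//B3LYP-D3(BJ)/def2-SVP in the gas phase of the methoxycarbonyloxy member lies 1.7 kcal/mol above that of the cyanomethyl member.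

What do we see at each saddle point? We need one convention on the board: by bond order is meant the Wiberg bond order in the IAO basis, by charge the IAO charge, at B3LYP-D3(BJ)/def2-SVP. The transition state is early in both members. We take the two new bonds in turn, beginning with the methoxycarbonyloxy member, where C8-C2 and C1-C5 are about equally far along at the transition state of the methoxycarbonyloxy member. In the cyanomethyl member, C8-C2 and C1-C5 are about equally far along at the transition state of the cyanomethyl member. Across the pair, the two members are about the same in the mean share of their change in bond order that the two forming bonds have made, the charge on C1, the charge on C8 and the synchronicity, all at the transition state.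

The group stands on C5. The next atom to ask about is C5 itself. There we find that the charge on C5 at the transition state of the methoxycarbonyloxy member, 0.02 e, is more positive than that at the transition state of the cyanomethyl member, -0.15 e. At the other alkene carbon, the charge on C2 at the transition state of the methoxycarbonyloxy member, -0.35 e, is more negative than that at the transition state of the cyanomethyl member, -0.32 e.

Where does the step end? Both paths close the ring, and the reaction energy in electronic energy between the separate, relaxed molecules of the two sides at ωB97M-V/def2-TZVP//B3LYP-D3(BJ)/def2-SVP in the gas phase for the cyanomethyl member, -78.1 kcal/mol, and that for the methoxycarbonyloxy member, -78.6 kcal/mol, are about the same. We close with the barriers at the level that gave the geometries: the barrier in electronic energy above the separated molecules at B3LYP-D3(BJ)/def2-SVP in the gas phase for the cyanomethyl member, 0.1 kcal/mol, is lower than that for the methoxycarbonyloxy member, 1.8 kcal/mol.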